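The step as drawn is `COC[C@@H:8]([CH:2]=[CH2:7])[N+:9](C)(C)[O-:5]>>COC/[CH:8]=[CH:2]\[CH2:7][O:5][N:9](C)C`. As drawn, from left to right, this step is a [2,3]-Meisenheimer rearrangement of an allylic amine oxide. In the reactant, the carbon C8 is a stereocentre carrying a methoxymethyl group, a hydrogen and the vinyl group, and it is bonded to N9. The vinyl group consists of the inner carbon C2 and the terminal methylene carbon C7. N9 bears two methyl groups and the oxygen O5; N9 has a formal positive charge, O5 a formal negative charge, and the molecule as a whole is neutral. The product is an uncharged open-chain molecule with a dimethylamino group on O5, and O5 is in turn bonded to the methylene carbon C7. On the product side, C7-O5 is a new bond, which links the terminal carbon of the former vinyl group to the oxygen. C8-N9 breaks, and the dimethylamino nitrogen is no longer attached to the carbon chain. C2-C8 rises to a double bond, and C7-C2 drops to a single bond. Both formal charges are absent from the product as drawn. C8 is no longer a stereocentre, and the new double bond is drawn with the methoxymethyl group and C7 cis to each other. Both reaction energies are differences between the reactant and the product, each at its lowest located minimum, product side less reactant side; the level is B3LYP-D3(BJ)/def2-SVP in the gas phase, for geometries and harmonic frequencies too; throughout this class one molecule becomes another. For this step the calculation gives a reaction energy of -13.0 kcal/mol in electronic energy and of -13.2 kcal/mol with zero-point energy: its correction is -0.2 kcal/mol. Zero-point energy is what vibrations hold even at absolute zero, and the correction is its change from the reactant side to the product side; as many molecules leave as entered, and what changes is how stiff the vibrations are. Over all 17,607 computed steps in which one molecule becomes another, whatever their class, none larger than 26 non-hydrogen atoms, the median correction is 0.0 kcal/mol, four in five from -0.9 kcal/mol to +1.9 kcal/mol; a step of an unknown class can go by the rule by the count of molecules: its electronic reaction energy alone, with a margin of 1.9 kcal/mol. The 91 steps counted for this class have their median correction at -0.6 kcal/mol, and four in five of the corrections lie between -1.0 kcal/mol and -0.1 kcal/mol; this step's own correction lies inside that range. For a further step of the class: take 0.6 kcal/mol off its electronic reaction energy to obtain the one with zero-point energy; margin 0.5 kcal/mol, and at least four in five of the counted corrections lie that near the median; both margins are on the correction between the two kinds of energy, neither on the level's own error; 0.5 kcal/mol on a median correction of 0.6 kcal/mol: more than half: what the class adds for a further step is the direction of the correction more than a number. On this step the rule by the count of molecules adds nothing: -13.0 kcal/mol against -13.2 kcal/mol computed, 0.2 kcal/mol apart, inside the count's margin of 1.9 kcal/mol. The class's rule on this step: -13.0 kcal/mol less 0.6 kcal/mol gives -13.6 kcal/mol, which lies 0.4 kcal/mol from the computed -13.2 kcal/mol, inside the class's margin of 0.5 kcal/mol; of the two the rule by the count of molecules lands nearer.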